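Let us begin with what the drawing tells us. In `C=C(C)[N+:4](N)([O-:3])[CH2:6]O` the nitrogen N4 has four substituents: the oxide oxygen O3, an amino group, an isopropenyl group and the methylene carbon C6. N4 is drawn with a positive formal charge and O3 with a negative one. C6 also bears a hydroxyl group. In the product `C=C(C)[N:4](N)[O:3][CH2:6]O` both formal charges are gone, and C6 sits on O3. Two bonds change in this step: C6-O3 forms and C6-N4 breaks. O3 stays attached to N4 throughout the drawing.

What would one anticipate from the structures alone? The forecaster reasoned that the hydroxyl lone pairs on C6 could feed a carbon that becomes cation-like as its bond to nitrogen loosens. The forecaster argued that the amino and isopropenyl groups would steady N4 as it sheds its positive charge. From both arguments it expected the breaking bond to be further along than the forming one in bond order. It also expected the two bonds of the migrating carbon to be stretched to roughly equal lengths, with the carbon-nitrogen one somewhat the longer. The forecaster thought that the cramped cyclic geometry would keep the barrier up, while the donor groups should take something off it.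

Now we look at the saddle point. The optimised structure has C6-O3 at 1.97 Å and C6-N4 at 1.94 Å at the transition state. For the oxygen side, the forecast of 2.00 Å for C6-O3 is 0.03 Å longer than the calculated value and counts as a hit. The forecast of 2.10 Å for C6-N4 is 0.16 Å longer than the calculated value.

How far has each bond come? A word on definitions before we answer: charges are IAO charges and bond orders are Wiberg bond orders in the IAO basis, at B3LYP-D3(BJ)/def2-SVP. By that yardstick, C6-O3 has covered 29% of the way to its product bond order at the transition state, and C6-N4 has covered 58% of the way to its product bond order. On the matter of the two bonds' progress, the blind forecast that C6-N4 would be further along than C6-O3 at the transition state holds: C6-N4 is further along than C6-O3 at the transition state. As to where this point lies between the two ends, the saddle point is central.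

That leaves the energies, and we fix our convention here: what follows is electronic energy at ωB97M-V/def2-TZVP on geometries from B3LYP-D3(BJ)/def2-SVP in the gas phase wherever nothing else is named, with each barrier counted from the minimum at the reactant end of the path. The climb comes out as a 53.5 kcal/mol barrier in electronic energy above the minimum at the reactant end of the path at ωB97M-V/def2-TZVP//B3LYP-D3(BJ)/def2-SVP in the gas phase. Concerning that height, the blind forecast of 32.0 kcal/mol for the barrier in electronic energy above the minimum at the reactant end of the path at ωB97M-V/def2-TZVP//B3LYP-D3(BJ)/def2-SVP in the gas phase lies 21.5 kcal/mol under the calculated value. Where does the step end? The calculation finds a reaction energy in electronic energy between the minima at the two ends of the path at ωB97M-V/def2-TZVP//B3LYP-D3(BJ)/def2-SVP in the gas phase that comes to -13.1 kcal/mol.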